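`[CH2:8]=[O+:7][O-:3].C1CC1[CH:5]=[CH2:9]>>C1CC1[C@H:5]1[O:3][O:7][CH2:8][CH2:9]1`

`[CH2:8]=[O+:7][O-:3].c1coc([CH:5]=[CH2:9])c1>>c1coc([C@H:5]2[O:3][O:7][CH2:8][CH2:9]2)c1`

The pair shown is made of two reactions of a single class: each time, from left to right as drawn, a 1,3-dipolar cycloaddition of a carbonyl oxide to an alkene.

In the cyclopropyl member and the 2-furyl member alike, the left-hand side holds the same carbonyl oxide, `[CH2:8]=[O+:7][O-:3]`: a chain of three heavy atoms with C8 doubly bonded to O7, a formal positive charge on O7 and a formal negative charge on O3. Beside it stands an alkene, `C1CC1[CH:5]=[CH2:9]` in the cyclopropyl member and `c1coc([CH:5]=[CH2:9])c1` in the 2-furyl member. In each alkene, C9 is a methylene end, doubly bonded to C5, and C5 carries one hydrogen and the varied group. The right-hand side of each reaction is one neutral molecule, `C1CC1[C@H:5]1[O:3][O:7][CH2:8][CH2:9]1` for the cyclopropyl member and `c1coc([C@H:5]2[O:3][O:7][CH2:8][CH2:9]2)c1` for the 2-furyl member, built on a saturated five-membered ring that holds two adjacent oxygen atoms. Two bonds form: C8-C9 and O3-C5. C8-O7 drops to a single bond, C9-C5 drops to a single bond, and the formal charges on O7 and O3 are gone. No pair of atoms bonded on the left-hand side ends up unbonded on the right-hand side. The one group changed is the substituent on C5: cyclopropyl in the cyclopropyl member, 2-furyl in the 2-furyl member. It sits directly on an atom whose bonds change: on the left-hand side on the alkene carbon C5, on the right-hand side on the ring carbon C5, now bonded to O3 and C9.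

The same structures, those optimised at B3LYP-D3(BJ)/def2-SVP, are used at both levels; both reaction energies are defined alike: the difference between the separate, relaxed molecules of the two sides, with the left-hand side subtracted; lower means further towards the negative; at 1.0 kcal/mol or less apart, two reaction energies are too close to call; the four reaction energies are electronic energies, computed for the gas phase.

The cyclopropyl member has a reaction energy of -72.2 kcal/mol at M06-2X/def2-TZVP, the 2-furyl member one of -67.5 kcal/mol: the cyclopropyl member is lower in reaction energy by 4.7 kcal/mol.

The cyclopropyl member's reaction energy at ωB97M-V/def2-TZVP amounts to -72.0 kcal/mol, the 2-furyl member's to -68.1 kcal/mol; the difference comes to 3.9 kcal/mol, and the lower value belongs to the cyclopropyl member.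

The 2-furyl member's reaction energy less the cyclopropyl member's equals the energy of an exchange on paper, in which the 2-furyl member's reaction runs forwards and the cyclopropyl member's backwards.

Putting ωB97M-V/def2-TZVP in place of M06-2X/def2-TZVP shifts the cyclopropyl member's reaction energy by +0.2 kcal/mol and the 2-furyl member's by -0.6 kcal/mol; that takes the difference from +4.7 kcal/mol to +3.9 kcal/mol: a change of 0.8 kcal/mol.

In this class, where 196 pairs of 175 reactions are counted, the median shift of a reaction energy is 0.3 kcal/mol in size, the median change of a difference 0.3 kcal/mol; eight in ten differences change by 0.5 kcal/mol or less; of 128 pairs with a lower member at M06-2X/def2-TZVP, that member is still the lower at ωB97M-V/def2-TZVP in 121, the other one in none, and the call is too close in 7; the pairs counted for the class include this pair.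

For a pair of the class that was not counted, carry the difference at M06-2X/def2-TZVP over unchanged; eight times out of ten the difference at ωB97M-V/def2-TZVP lies within 0.5 kcal/mol of that; the ranking is kept in 121 of 128 ranked pairs; in this class one reaction energy alone shifts no more than a difference changes: 0.3 kcal/mol against 0.3 kcal/mol in the median; the accuracy of either level is not what these counts test.

Held against that rule, this pair's difference changes by 0.8 kcal/mol, outside the rule's 0.5 kcal/mol; at M06-2X/def2-TZVP as at ωB97M-V/def2-TZVP, the lower reaction energy belongs to the cyclopropyl member.

How often such an estimate holds was counted on some computed cases of the class; for further cases it may hold less often.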